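`N[C:2](N)=[N:5]/[C:3](O)=[CH:4]/O`

One bond has to be made here, C2-C4, and none has to be broken outright. The open-chain starting material is `N[C:2](N)=[N:5]/[C:3](O)=[CH:4]/O`. C2 is the carbon that carries two amino groups and is drawn with a double bond to N5. N5 is tied on its other side to C3, which bears a hydroxyl group. C3 is drawn with a double bond to C4, the end carbon of the chain, which carries one hydrogen and a hydroxyl group of its own.

The product is `N[C:2]1(N)[N:5]=[C:3](O)[C@H:4]1O`. C2 and C4 are now joined, so a ring of four atoms has closed: C2, N5, C3 and C4. The drawn double bonds have moved as well. C2-N5 drops to a single bond. C3-N5 rises to a double bond. C3-C4 drops to a single bond. C2 ends up with four single bonds, two of them still to the amino groups. C4 becomes a carbon with four different neighbours. The four reacting atoms are the same four atoms that make up the new ring, and the transition state has that ring shape too.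

Three things are open for a chemist who wants to know whether this closure is worth thinking about. How high is the climb? Where on the way from chain to ring does the top lie? And how close are C2 and C4 at the points that matter?

Some conventions are needed to read the answers. For the energies, what follows is electronic energy at B3LYP-D3(BJ)/def2-SVP in the gas phase wherever nothing else is named, with each barrier counted from the minimum at the reactant end of the path. For the bonding, charges are IAO charges and bond orders are Wiberg bond orders in the IAO basis.

Now walk the path from the chain end. The thing to watch is the gap between C2 and C4, along with the amount of bonding across it. The calculation finds that at 25% of the stretch of the path in which the bonds change the electronic energy at B3LYP-D3(BJ)/def2-SVP in the gas phase is 38.7 kcal/mol above the minimum at the reactant end of the path, with C2-C4 at 2.27 Å (bond order 0.25).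

Where does the top come, then? According to the calculation, the transition state comes at 37% of the stretch of the path in which the bonds change. The height there is a 40.8 kcal/mol barrier in electronic energy above the minimum at the reactant end of the path at B3LYP-D3(BJ)/def2-SVP in the gas phase. Energies recomputed on the same geometries give a 39.2 kcal/mol barrier in electronic energy above the minimum at the reactant end of the path at ωB97M-V/def2-TZVP//B3LYP-D3(BJ)/def2-SVP in the gas phase.

How does the new bond stand in relation to that top? The calculation finds that C2-C4 is half changed at 40% of the stretch of the path in which the bonds change. As for the overall character of the saddle point, judged by how far the bond changes have come, the transition state is central. Does the molecule pause anywhere between chain and ring? By the calculation, the path has a single stage.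

What remains is the ring end of the path. The things to look at there are again the distance between C2 and C4, the bonding across it, and the energy of the closed four-membered ring against the open chain. The calculation finds that at 99% of the stretch of the path in which the bonds change the electronic energy at B3LYP-D3(BJ)/def2-SVP in the gas phase is 23.9 kcal/mol above the minimum at the reactant end of the path, with C2-C4 at 1.64 Å (bond order 0.85).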